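`CC[C@H](C[C:5](c1ccc(Cl)c(Cl)c1)=[O:3])N1CCCC1.[FeH2:9]<-1<-2(<-[C-]#[O+])<-[NH:8](CC[P:2]1(C)C)CC[P:7]2(C)C`

We begin with what stays put: the dichlorophenyl ring, the pyrrolidine ring and the ethyl group on the stereocentre sit on the organic partner on both sides of the step, and H9a sits on Fe9 on both sides. Here is the step, an amino ketone meeting an iron dihydride pincer complex: `CC[C@H](C[C:5](c1ccc(Cl)c(Cl)c1)=[O:3])N1CCCC1.[FeH2:9]<-1<-2(<-[C-]#[O+])<-[NH:8](CC[P:2]1(C)C)CC[P:7]2(C)C>>CC[C@H](C[C@@H:5](c1ccc(Cl)c(Cl)c1)[O-:3])N1CCCC1.[FeH+:9]<-1<-2(<-[C-]#[O+])<-[P:7](C)(C)CC[NH:8]2CC[P:2]1(C)C`. A neural network potential named OrbMol v2 yielded both energies and geometries. We read the metal first. The ligands on Fe9 at the start include carbon monoxide and an amine pincer with two dimethylphosphino arms. N8 carries H8, P2 and P7 sit at the ends of the pincer arms, and H9a and H9b complete the iron shell. On the organic side, C5 carries O3, the dichlorophenyl ring and the chain. The two drawn molecules lie together as a single complex at the start. Now we name the event. The drawing shows a hydride transfer from iron to a carbonyl carbon, which gives an ion pair. By the drawing, C5-H9b forms while Fe9-H9b breaks. At the end C5 is a new stereocentre, O3 carries the negative charge and Fe9 the positive one.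

The drawing leaves us some questions. How far does H9b sit from Fe9 and from C5 on its way across? Does H8 reach O3 during the transfer? Where does H9b finish, and do the ions part? What does the climb cost, and where does the end lie?

We take the three points in turn. Bond lengths at the start and the end are left out, as too few were checked. Now we look at the atoms around the moving hydrogen. At the transition state C5-H9b measures 1.66 Å, and at the transition state Fe9-H9b reads 1.65 Å. O3···H8 is 1.79 Å in the transition state, and N8-H8 stands at 1.03 Å at the saddle point. O3-C5 measures 1.25 Å in the transition state. Then we check the iron shell. Fe9-H9a is 1.54 Å at the saddle, and Fe9-N8 is 2.07 Å at the saddle point. Fe9-P7 is 2.19 Å at the saddle, and Fe9-P2 is 2.18 Å in the transition state. We move on to the last point. Though it is not drawn, at the end H9b is still held by Fe9 as well. At the end H8 is still on N8 and holds O3, and the two ions lie together as a pair.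

Last come the energies. OrbMol v2 was fitted to ωB97M-V/def2-TZVPD, and a small network trained at that level on like steps corrected the electronic energies. All three points were computed with paired spins, as a singlet. The measure is gas-phase electronic energy, from the starting minimum. The climb to the saddle point carries a barrier of 6.1 kcal/mol. The barrier starts from one arrangement and conformer of the partners, and a lower one may exist. The end lies at 0.2 kcal/mol against the start, which counts as level. Electronic energies contain no zero-point energy, and a hydrogen moves in this step.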